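How high is the barrier of the step `C/[N:5]=[CH:8]\C.C[CH2:9][CH3:4]>>C[CH:9]=[CH2:4].C[NH:5][CH2:8]C` at each of the three levels of theory, and by how much does the number differ from level to level?

H9-C8 and H4-N5 are the two bonds that form, and C9-H9 and C4-H4 are the two that break. H9 passes from C9 to C8, and H4 passes from C4 to N5. C9-C4 rises to a double bond, and C8-N5 drops to a single bond. In this way `C[CH2:9][CH3:4]` gives up two hydrogens and becomes `[CH2:4]=[CH:9]C`, while `C/[CH:8]=[N:5]\C` takes them up and becomes `C[CH2:8][NH:5]C`. Both hydrogens travel in the same step: at the saddle point the reacting atoms form a ring of six atoms, running C9, H9, C8, N5, H4 and C4.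

That saddle point and the minima on both sides were optimised at B3LYP-D3(BJ)/def2-SVP, in gas phase; every other level here is a single point on those geometries. Three things are open. How high is the barrier at the level of the geometries? What is the reaction energy between the separate molecules of the two sides? And by how much do the remaining two levels differ from these?

Energies are given in electronic energy at B3LYP-D3(BJ)/def2-SVP in the gas phase, unless something else is named, and a barrier is counted from the separated molecules. For the passage of H9 and H4, the calculation gives a barrier of 43.9 kcal/mol in electronic energy above the separated molecules at B3LYP-D3(BJ)/def2-SVP in the gas phase. The step as a whole carries a reaction energy of 8.9 kcal/mol in electronic energy between the separate, relaxed molecules of the two sides at B3LYP-D3(BJ)/def2-SVP in the gas phase.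

The first single point yields a barrier of 50.3 kcal/mol in electronic energy above the separated molecules at B3LYP/def2-SVP//B3LYP-D3(BJ)/def2-SVP in the gas phase. For the two sides of the step it has a reaction energy of 9.1 kcal/mol in electronic energy between the separate, relaxed molecules of the two sides at B3LYP/def2-SVP//B3LYP-D3(BJ)/def2-SVP in the gas phase. Going from B3LYP-D3(BJ)/def2-SVP to B3LYP/def2-SVP//B3LYP-D3(BJ)/def2-SVP, in electronic energy in the gas phase, raises the barrier, counted from the separated molecules, by 6.5 kcal/mol.

In the second single point the calculation finds a barrier of 51.2 kcal/mol in electronic energy above the separated molecules at M06-2X/def2-TZVP//B3LYP-D3(BJ)/def2-SVP in the gas phase. Beside it stands a reaction energy of 7.3 kcal/mol in electronic energy between the separate, relaxed molecules of the two sides at M06-2X/def2-TZVP//B3LYP-D3(BJ)/def2-SVP in the gas phase. Going from B3LYP-D3(BJ)/def2-SVP to M06-2X/def2-TZVP//B3LYP-D3(BJ)/def2-SVP, in electronic energy in the gas phase, raises the barrier, counted from the separated molecules, by 7.3 kcal/mol.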